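Notes to self on this one, starting from what is drawn. In the alkene `C[C:4](C)=[CH:2]C(F)(F)F`, C4 carries two methyl groups, and its neighbour C2 carries one hydrogen and the trifluoromethyl group. In the other molecule, `[CH2:6]=[S+:9][O-:7]`, C6 is a plain methylene end with two hydrogens, S9 is the middle atom with the formal plus charge, and O7 is the far end with the formal minus charge. The whole step as drawn: `[CH2:6]=[S+:9][O-:7].C[C:4](C)=[CH:2]C(F)(F)F>>C[C:4]1(C)[O:7][S:9][CH2:6][C@@H:2]1C(F)(F)F`.

As drawn, from left to right, this step is a 1,3-dipolar cycloaddition of a sulfine (a thiocarbonyl oxide) to an alkene.

Bookkeeping next. The new bonds are C6-C2 and O7-C4, one from each end of the sulfine. C2-C4 drops to a single bond. C6-S9 drops to a single bond. The product `C[C:4]1(C)[O:7][S:9][CH2:6][C@@H:2]1C(F)(F)F` is a five-membered ring of C4, O7, S9, C6 and C2, with the two methyl groups on C4 and the trifluoromethyl group on C2.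

At the saddle point the reacting atoms form a ring of five atoms, and this saddle point is the exo one, with the trifluoromethyl group as the reference group. It and the minima on both sides were optimised at B3LYP-D3(BJ)/def2-SVP; every other level below is a single point on those geometries.

Open questions for these notes: how high is the barrier at the geometry's own level, and what is the reaction energy there? How far do both numbers differ at each other level, and in which direction?

Barriers are counted from the separated molecules; unless something else is named they are given in electronic energy, in the gas phase, at B3LYP-D3(BJ)/def2-SVP.

The geometry's own level comes first. The calculation has a 5.9 kcal/mol barrier in electronic energy above the separated molecules at B3LYP-D3(BJ)/def2-SVP in the gas phase. For the two sides of the arrow it gives a reaction energy of -48.2 kcal/mol in electronic energy between the separate, relaxed molecules of the two sides at B3LYP-D3(BJ)/def2-SVP in the gas phase.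

Now a level that differs from the geometry's own in its basis set alone. What does it give on those same geometries? It yields a 6.6 kcal/mol barrier in electronic energy above the separated molecules at B3LYP-D3(BJ)/6-31G(d)//B3LYP-D3(BJ)/def2-SVP in the gas phase. Alongside it stands a reaction energy of -47.2 kcal/mol in electronic energy between the separate, relaxed molecules of the two sides at B3LYP-D3(BJ)/6-31G(d)//B3LYP-D3(BJ)/def2-SVP in the gas phase. Set against B3LYP-D3(BJ)/def2-SVP, B3LYP-D3(BJ)/6-31G(d)//B3LYP-D3(BJ)/def2-SVP moves the barrier, counted from the separated molecules, by 0.7 kcal/mol, which counts as about the same, both in electronic energy in the gas phase.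

The three remaining levels share one basis set and differ from one another in functional, and I take them one name at a time. On those same geometries, the opening name of the three comes to a 17.1 kcal/mol barrier in electronic energy above the separated molecules at M06-2X/def2-TZVP//B3LYP-D3(BJ)/def2-SVP in the gas phase. Its number for the whole step is a reaction energy of -39.7 kcal/mol in electronic energy between the separate, relaxed molecules of the two sides at M06-2X/def2-TZVP//B3LYP-D3(BJ)/def2-SVP in the gas phase. Set against B3LYP-D3(BJ)/def2-SVP, M06-2X/def2-TZVP//B3LYP-D3(BJ)/def2-SVP raises the barrier, counted from the separated molecules, by 11.2 kcal/mol, both in electronic energy in the gas phase.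

The next name gets the same two questions. For the saddle point the calculation yields a 17.3 kcal/mol barrier in electronic energy above the separated molecules at ωB97M-V/def2-TZVP//B3LYP-D3(BJ)/def2-SVP in the gas phase. For the whole step it yields a reaction energy of -38.6 kcal/mol in electronic energy between the separate, relaxed molecules of the two sides at ωB97M-V/def2-TZVP//B3LYP-D3(BJ)/def2-SVP in the gas phase. Set against B3LYP-D3(BJ)/def2-SVP, ωB97M-V/def2-TZVP//B3LYP-D3(BJ)/def2-SVP raises the barrier, counted from the separated molecules, by 11.3 kcal/mol, both in electronic energy in the gas phase.

One name is left on my list. Here the saddle point stands at a 20.4 kcal/mol barrier in electronic energy above the separated molecules at ωB97X-D/def2-TZVP//B3LYP-D3(BJ)/def2-SVP in the gas phase. The two sides are separated by a reaction energy of -34.5 kcal/mol in electronic energy between the separate, relaxed molecules of the two sides at ωB97X-D/def2-TZVP//B3LYP-D3(BJ)/def2-SVP in the gas phase. Set against B3LYP-D3(BJ)/def2-SVP, ωB97X-D/def2-TZVP//B3LYP-D3(BJ)/def2-SVP raises the barrier, counted from the separated molecules, by 14.4 kcal/mol, both in electronic energy in the gas phase.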